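`COc1ccc([C:2]#[N+:9][CH2-:6])cc1.FC(F)(F)[C:7]#[CH:8]>>COc1ccc([C:2]2=[N:9][CH2:6][C:7](C(F)(F)F)=[CH:8]2)cc1`

`COc1ccc([C:2]#[N+:9][CH2-:6])cc1.C[C:7]#[CH:8]>>COc1ccc([C:2]2=[N:9][CH2:6][C:7](C)=[CH:8]2)cc1`

The two reactions shown share their class: either one, taken from left to right as drawn, is a 1,3-dipolar cycloaddition of a nitrile ylide to an alkyne.

Same in both the trifluoromethyl member and the methyl member: the nitrile ylide on the left-hand side. It is a benzene ring with a methoxy group para to C2, then C2 triple-bonded to a positively charged N9, then N9 bonded to C6, the negatively charged methylene end. Its partner in each member is a terminal alkyne, with C7 and C8 joined by a triple bond and a hydrogen on C8. The right-hand side of each reaction is one molecule with no formal charges. It contains a new five-membered ring. The ring atoms, in order, are C2, N9, C6, C7 and C8. Two bonds form, the same two in both members: C2-C8 and C6-C7. No link between atoms is gone. C8-C7 is drawn triple on the left and double on the right, and the carbon-nitrogen bond at C2 is drawn the same way. Now the one changed group: the trifluoromethyl member has a trifluoromethyl group where the methyl member has a methyl group. In each member it sits directly on C7, an atom whose bonds change. On the left-hand side that is the inner alkyne carbon; on the right-hand side it is the ring carbon bonded to C6 and double-bonded to C8.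

The same structures, those optimised at B3LYP-D3(BJ)/def2-SVP, are used at both levels; which member has the lower, that is the more negative, reaction energy is said only for differences above 1.0 kcal/mol; gas phase and electronic energy are common to the four reaction energies; either member's reaction energy is a difference between the separate, relaxed molecules of the two sides: right-hand side less left-hand side.

The trifluoromethyl member's reaction energy at M06-2X/def2-TZVP amounts to -98.9 kcal/mol, the methyl member's to -90.2 kcal/mol, so that the trifluoromethyl member lies 8.7 kcal/mol lower.

At ωB97M-V/def2-TZVP the trifluoromethyl member shows a reaction energy of -103.1 kcal/mol, the methyl member one of -94.9 kcal/mol: a difference of 8.2 kcal/mol, and the trifluoromethyl member lies lower.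

Run the methyl member's reaction forwards and the trifluoromethyl member's backwards, on paper: the energy of that exchange is the methyl member's reaction energy less the trifluoromethyl member's.

The trifluoromethyl member's reaction energy shifts by -4.2 kcal/mol between M06-2X/def2-TZVP and ωB97M-V/def2-TZVP; the methyl member's shifts by -4.7 kcal/mol; that takes the difference from +8.7 kcal/mol to +8.2 kcal/mol: a change of 0.5 kcal/mol.

For this class the count runs over 175 pairs, which draw on 187 reactions: the median sizes are 4.8 kcal/mol for the shift of a reaction energy and 0.3 kcal/mol for the change of a difference; in eight pairs out of ten the change stays at 0.5 kcal/mol or less; a lower member is named at M06-2X/def2-TZVP in 96 pairs; at ωB97M-V/def2-TZVP that member stays lower in 85, gives way in none, and the call is too close in 11; this pair was itself counted.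

Looking ahead to the next pair of this class, estimate the difference at ωB97M-V/def2-TZVP by the one at M06-2X/def2-TZVP; eight times out of ten the two lie within 0.5 kcal/mol; in 85 of the 96 ranked pairs the lower member stays the same; the 0.3 kcal/mol of a difference compares with 4.8 kcal/mol for a reaction energy on its own: at least double; whether either level is right in itself, these counts do not say.

The rule, applied to this pair, misses by 0.5 kcal/mol, within the 0.5 kcal/mol allowed; the ranking is the same both times: the trifluoromethyl member lies lower at M06-2X/def2-TZVP and at ωB97M-V/def2-TZVP.

How often such an estimate holds was counted on some computed cases of the class; for further cases it may hold less often.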